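`[CoH:5]<-1(<-[C-]#[O+])(<-[P:2](c2ccccc2)(c2ccccc2)c2ccccc2)(<-[C-]#[O+])<-[CH:3](=[CH2:1]1)CN1CCN(c2nc(n[nH]2)N)CC1`

The organic partner is an allylpiperazine whose other ring nitrogen carries an aminotriazole, and it sits side-on on Co5 through the alkene carbons C1 and C3. The piperazine ring and the triazole stay apart from the metal throughout, and the chemistry of this case is confined to the cobalt, the hydride and the alkene. The step takes this cobalt hydride alkene complex to its alkyl: `[CoH:5]<-1(<-[C-]#[O+])(<-[P:2](c2ccccc2)(c2ccccc2)c2ccccc2)(<-[C-]#[O+])<-[CH:3](=[CH2:1]1)CN1CCN(c2nc(n[nH]2)N)CC1>>[Co:5]([CH2:1][CH2:3]CN1CCN(CC1)c1nc(N)n[nH]1)(<-[P:2](c1ccccc1)(c1ccccc1)c1ccccc1)(<-[C-]#[O+])<-[C-]#[O+]`. An arrow marks a ligand atom that lends electrons to the metal, and arrows from neighbouring carbons stand for one side-on hold. In the starting complex Co5 holds triphenylphosphine and two carbon monoxide ligands, together with the hydride H5 and the alkene. At the start P2 stands opposite H5 on Co5, and at the end it still stands opposite H5, and at the start the alkene is already lined up with the bond from Co5 to H5. What happens here is a hydride shift from cobalt to the inner carbon of a bound alkene. C3-H5 forms, and Co5-H5 and Co5-C3 pass into an agostic contact. The drawing omits it, but at the end H5 and C3 are still held by Co5, an agostic contact. Both geometries and energies were produced by OrbMol v2, a neural network potential; OrbMol v2 imitates ωB97M-V/def2-TZVPD, and a small network taught at this level on similar steps corrected energies and geometries alike. The complex was treated as a singlet at all three points. Forms with the ligands rearranged were not computed, and no other reactive group of the molecule was tried.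

The forecaster was given the structures, the type of step, the method and a remark on the start, and no number. The forecaster read the metal as a crowded, electron-rich centre, and it judged that little reorganisation was needed beyond rotating H5 toward C3 and letting the metal slide toward C1. It reasoned that hydride migration to a coordinated terminal alkene on a late metal was usually easy, with the Co5-H5 bond weakened by the strong donor opposite it and the carbon monoxide ligands draining the metal and making the alkene receptive. The forecaster also weighed the phosphine, whose donation it expected to make the hydride more mobile while strengthening the back-donation that held the alkene a little more firmly, and it judged that these effects partly cancelled. It considered delivery to the substituted carbon C3 slightly harder than delivery to an unsubstituted terminus on account of the bulky side chain, though it noted that this chain stayed remote from the metal. It expected little electronic effect from the amine and triazole groups, beyond a mild inductive pull from the nitrogen beside the methylene. The forecaster took the product for an alkyl probably helped by an agostic contact, and it reasoned that the step was near thermoneutral or mildly uphill. From that it expected a saddle point of middling position, somewhat early in the transfer, with H5 still near cobalt and the bond to it only a little stretched.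

What did the calculation find for the energies? The zero is the starting minimum, with gas-phase electronic energy. The path runs over a saddle point 2.7 kcal/mol above the start. One initial conformer stands behind the barrier. For the barrier the guess stood at 9.0 kcal/mol, 6.3 kcal/mol too high. The end lies at -0.3 kcal/mol against the start, which counts as level. In one direction, forward or back, the barrier lies near the error of the method, and the electronic energies contain no zero-point energy, while a hydrogen moves in this step.

How far along the transfer does the saddle point stand? At the saddle point C3-H5 is 1.63 Å, after the step 1.24 Å, and the forecast of 1.70 Å for C3-H5 in the transition state was 0.07 Å too long. Co5-H5 stands at 1.49 Å in the transition state, against 1.47 Å before the step and 1.63 Å after the step, and the guess for Co5-H5 in the transition structure, 1.53 Å, ended up 0.04 Å too long. What becomes of the alkene carbons on the metal? Co5-C3 is 2.25 Å before the step, 2.15 Å at the saddle point and 2.16 Å after the step, and Co5-C1 moves from 2.08 Å at the saddle point to 1.98 Å after the step. C3-C1 is 1.36 Å before the step, 1.40 Å at the transition state and 1.46 Å after the step. Co5-P2 runs from 2.20 Å before the step to 2.17 Å at the saddle point and to 2.14 Å after the step, and the angle C1-Co5-H5 measures 88° at the saddle. The calculation did not choose which carbon ends on cobalt; the drawing set it.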